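`CC(C)/[C:3](=[CH:9]/[C:1](C)=[O:8])[CH3:5]`

The bond H5-O8 has to form and the bond H5-C5 has to break in the step `CC(C)/[C:3](=[CH:9]/[C:1](C)=[O:8])[CH3:5]>>CC(C)[C:3](/[CH:9]=[C:1](/C)[OH:8])=[CH2:5]`. The hydrogen H5 passes from the methyl carbon C5 to the carbonyl oxygen O8. As drawn, from left to right, this step is a [1,5] sigmatropic shift of hydrogen from a methyl group, cis to the carbonyl group, to the oxygen of an enone or enal, giving a dienol. Along the carbon chain the drawn structures show further changes: C5-C3 rises to a double bond, C9-C1 rises to a double bond, C3-C9 drops to a single bond and C1-O8 drops to a single bond. C3 keeps its isopropyl group and C1 keeps its methyl group.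

How high is the saddle point that connects the two ends? Does that height stay one figure when the kind of energy changes, and which way does each change of kind move it? And where does the step end, relative to its start?

One convention comes first: barriers are counted from the reactant at its lowest located minimum; unless something else is named they are given in electronic energy, in the gas phase, at ωB97M-V/def2-TZVP//B3LYP-D3(BJ)/def2-SVP. For the saddle point between `CC(=O)/C=C(\C)C(C)C` and `C=C(/C=C(/C)O)C(C)C`, the calculation finds a barrier of 30.2 kcal/mol in electronic energy above the reactant at its lowest located minimum at ωB97M-V/def2-TZVP//B3LYP-D3(BJ)/def2-SVP in the gas phase. Zero-point energy is the next kind to bring in. With it, the step has a barrier of 27.6 kcal/mol in electronic energy with zero-point energy above the reactant at its lowest located minimum at ωB97M-V/def2-TZVP//B3LYP-D3(BJ)/def2-SVP in the gas phase. Which way does the correction go on its own? Going from electronic energy to electronic energy with zero-point energy at B3LYP-D3(BJ)/def2-SVP in the gas phase lowers the barrier, counted from the reactant at its lowest located minimum, by 2.6 kcal/mol.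

Enthalpy comes next, with a barrier of 26.9 kcal/mol in enthalpy above the reactant at its lowest located minimum at ωB97M-V/def2-TZVP//B3LYP-D3(BJ)/def2-SVP in the gas phase. Seen as a shift, going from electronic energy to enthalpy at B3LYP-D3(BJ)/def2-SVP in the gas phase lowers the barrier, counted from the reactant at its lowest located minimum, by 3.3 kcal/mol.

The free energy of activation is the difference in Gibbs free energy between the transition state and the reactant, the quantity that enters the rate constant in transition state theory. Here the calculation arrives at a barrier of 28.4 kcal/mol in free energy (harmonic, 1 atm) above the reactant at its lowest located minimum at ωB97M-V/def2-TZVP//B3LYP-D3(BJ)/def2-SVP in the gas phase. Going from electronic energy to free energy (harmonic, 1 atm) at B3LYP-D3(BJ)/def2-SVP in the gas phase lowers the barrier, counted from the reactant at its lowest located minimum, by 1.8 kcal/mol.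

Two further choices belong to the free energy: the treatment of low modes and the standard state. The treatment of low modes after Grimme yields a barrier of 28.3 kcal/mol in free energy (low modes after Grimme, 1 atm) above the reactant at its lowest located minimum at ωB97M-V/def2-TZVP//B3LYP-D3(BJ)/def2-SVP in the gas phase. A change of standard state yields a barrier of 28.4 kcal/mol in free energy (harmonic, 1 M) above the reactant at its lowest located minimum at ωB97M-V/def2-TZVP//B3LYP-D3(BJ)/def2-SVP in the gas phase for the harmonic treatment. For the treatment after Grimme, the same standard state carries a barrier of 28.3 kcal/mol in free energy (low modes after Grimme, 1 M) above the reactant at its lowest located minimum at ωB97M-V/def2-TZVP//B3LYP-D3(BJ)/def2-SVP in the gas phase.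

Where does the step lead? The dienol `C=C(/C=C(/C)O)C(C)C` stands at the end of the path. The step has a reaction energy of 11.0 kcal/mol in electronic energy between the minima at the two ends of the path at B3LYP-D3(BJ)/def2-SVP in the gas phase. The path closes with a reaction energy of 10.2 kcal/mol in electronic energy between the minima at the two ends of the path at ωB97M-V/def2-TZVP//B3LYP-D3(BJ)/def2-SVP in the gas phase.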